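Note to self: keep the numbers for this saddle point apart. Bonds to track in `COC(=O)c1ccc([C@@H:2]([F:4])[CH2:9][SiH3:5])cc1>>COC(=O)c1ccc([CH:2]=[CH2:9])cc1.[F:4][SiH3:5]`: Si5-F4 forms, while Si5-C9 and C2-F4 break. With C2 and C9 each losing a partner, C9-C2 rises to a double bond. Reading the left side: C2 is the benzylic carbon, carrying F4, one hydrogen and the aryl ring, which has the methyl ester at the para position. C9 is the methylene next to it, carrying the silyl group around Si5. On the right, the ring and the ester stand as they were, C2 and C9 make up the vinyl group of `[CH2:9]=[CH:2]c1ccc(C(=O)OC)cc1`, and F4 has ended up on silicon in `F[SiH3]`. The stereocentre at C2 is gone. One molecule on the left, two on the right. The step drawn here, read from left to right, is a four-centre beta-elimination of a 2-substituted ethylsilane.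

Open questions for this step. How high is the saddle point that carries F4 over to Si5? From which starting point is that height counted? How far does the number move with the level, and how far with the medium?

Height comes next. Energies are given in electronic energy at ωB97M-V/def2-TZVP//B3LYP-D3(BJ)/def2-SVP in the gas phase, unless something else is named, and a barrier is counted from the reactant at its lowest located minimum. The saddle point comes with a 31.0 kcal/mol barrier in electronic energy above the reactant at its lowest located minimum at ωB97M-V/def2-TZVP//B3LYP-D3(BJ)/def2-SVP in the gas phase.

Now the starting point of the count, which is worth a separate line in these notes. From the other starting point on this path, the same saddle point comes with a 30.3 kcal/mol barrier in electronic energy above the minimum at the reactant end of the path at ωB97M-V/def2-TZVP//B3LYP-D3(BJ)/def2-SVP in the gas phase.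

On to the level, with the geometries held. Keeping the structures of the saddle point and of the minima on both sides as B3LYP-D3(BJ)/def2-SVP gave them, the barrier in electronic energy above the reactant at its lowest located minimum in the gas phase is 32.2 kcal/mol at B3LYP-D3(BJ)/def2-SVP, 28.1 kcal/mol at B3LYP-D3(BJ)/def2-TZVP, 37.3 kcal/mol at M06-2X/6-311+G(d,p), 34.8 kcal/mol at ωB97X-D/6-311+G(d,p) and 31.0 kcal/mol at ωB97M-V/def2-TZVP. Each of these can also be read against the level that made the geometries. Staying with the same functional, going from B3LYP-D3(BJ)/def2-SVP to B3LYP-D3(BJ)/def2-TZVP//B3LYP-D3(BJ)/def2-SVP, in electronic energy in the gas phase, lowers the barrier, counted from the reactant at its lowest located minimum, by 4.1 kcal/mol. Changing the functional, going from B3LYP-D3(BJ)/def2-SVP to M06-2X/6-311+G(d,p)//B3LYP-D3(BJ)/def2-SVP, in electronic energy in the gas phase, raises the barrier, counted from the reactant at its lowest located minimum, by 5.1 kcal/mol. For the remaining pairing worth writing down, going from B3LYP-D3(BJ)/def2-SVP to ωB97X-D/6-311+G(d,p)//B3LYP-D3(BJ)/def2-SVP, in electronic energy in the gas phase, raises the barrier, counted from the reactant at its lowest located minimum, by 2.6 kcal/mol.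

The medium goes last. With the first solvent, going from the gas phase to a conductor-like polarizable continuum model of acetonitrile at B3LYP-D3(BJ)/def2-SVP, in electronic energy, lowers the barrier, counted from the reactant at its lowest located minimum, by 3.2 kcal/mol. Still on that solvent, going from the gas phase to the SMD (solvation model based on density) continuum model of acetonitrile at B3LYP-D3(BJ)/def2-SVP, in electronic energy, lowers the barrier, counted from the reactant at its lowest located minimum, by 3.8 kcal/mol. Turning to the other solvent, going from the gas phase to a conductor-like polarizable continuum model of toluene at B3LYP-D3(BJ)/def2-SVP, in electronic energy, lowers the barrier, counted from the reactant at its lowest located minimum, by 1.7 kcal/mol, and going from the gas phase to the SMD (solvation model based on density) continuum model of toluene at B3LYP-D3(BJ)/def2-SVP, in electronic energy, lowers the barrier, counted from the reactant at its lowest located minimum, by 1.7 kcal/mol.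

Where does the step lead? The step has a -15.5 kcal/mol reaction energy in electronic energy between the minima at the two ends of the path at B3LYP-D3(BJ)/def2-SVP in the gas phase. It also has a -18.4 kcal/mol reaction energy in electronic energy between the minima at the two ends of the path at ωB97M-V/def2-TZVP//B3LYP-D3(BJ)/def2-SVP in the gas phase.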